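On seeing the structures, the forecaster thought of a cycloaddition in which a three-atom unit of one molecule adds across the triple bond of the other. The drawn structures say this much: partner A is `COC(=O)[C:8](C)=[N+:5]=[N-:4]`, which bears N4, N5 and C8, and partner B is `[CH:1]#[C:7]Br`, which bears C1 and C7. The whole change, with labels, is `COC(=O)[C:8](C)=[N+:5]=[N-:4].Br[C:7]#[CH:1]>>COC(=O)[C@:8]1(C)[N:5]=[N:4][CH:1]=[C:7]1Br`. C8 bears a methyl group and the ester group, N4 is the terminal nitrogen, C7 bears the bromine and C1 a hydrogen. Two bonds form, C8-C7 and N4-C1, and no bond breaks. The product `COC(=O)[C@:8]1(C)[N:5]=[N:4][CH:1]=[C:7]1Br` holds a ring of five atoms in which C8 has become a quaternary carbon.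

The forecaster reasoned that C8 would be the nucleophilic end of its molecule. It reasoned that the ester group and the methyl group on C8 should make that carbon a reluctant partner. The forecaster argued that the bromine would draw electron density out of the triple bond, and that the empty orbital of the alkyne should be weighted toward C7. From this the forecaster expected an ordinary cycloaddition barrier, and it thought that the ester and the quaternary carbon in the making should add to the cost. The forecaster assumed that much energy would be released on ring closure, and it concluded that the transition state should be early, with both new bonds still long. Of the two distances, the forecaster expected C8-C7 to be the shorter one and N4-C1 to be the longer one.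

At the optimised saddle point the ester carbonyl group is s-trans to the C8-N5 double bond, and the reacting atoms form a ring of five atoms. It carries a single imaginary frequency of 467i cm-1, and the path runs in one stage. The carbon-carbon contact comes first in this account: the saddle point has C8-C7 at 2.29 Å at the transition state. On this distance, the forecast of 2.30 Å for C8-C7 came out 0.01 Å too long, which counts as a hit. The nitrogen end of the ring shows N4-C1 at 2.25 Å. The forecast of 2.40 Å for N4-C1 came out 0.15 Å too long, which counts as a hit. For scale, the closed ring has C8-C7 at 1.50 Å at the product end of the path and N4-C1 at 1.42 Å.

How far have the bonds come by a count of electrons? For what comes next, charges are IAO charges and bond orders are Wiberg bond orders in the IAO basis, at B3LYP-D3(BJ)/def2-SVP. In these terms the bond order of C8-C7 at the transition state, 0.27, and that of N4-C1, 0.28, are about the same. Set against the whole change of each bond, C8-C7 stands at 28% of its change in bond order at the transition state, and N4-C1 stands at 25% of its change in bond order. The bonds already present in the two partners appear at the saddle point as C7-C1 with a bond order of 2.54 and N5-N4 with a bond order of 2.31. As to where the saddle point lies along the path, the blind forecast that the transition state would be early holds: the saddle point is early.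

The energies remain. A word on convention: what follows is electronic energy at ωB97M-V/def2-TZVP on geometries from B3LYP-D3(BJ)/def2-SVP in the gas phase wherever nothing else is named, with each barrier counted from the separated molecules. Ring closure comes with a reaction energy of -54.0 kcal/mol in electronic energy between the separate, relaxed molecules of the two sides at ωB97M-V/def2-TZVP//B3LYP-D3(BJ)/def2-SVP in the gas phase. The surrounding medium was also varied in the calculation: going from the gas phase to the SMD (solvation model based on density) continuum model of toluene at B3LYP-D3(BJ)/def2-SVP, in electronic energy, moves the barrier, counted from the separated molecules, by 0.1 kcal/mol, which counts as about the same, and going from the gas phase to a conductor-like polarizable continuum model of acetonitrile at B3LYP-D3(BJ)/def2-SVP, in electronic energy, raises the barrier, counted from the separated molecules, by 1.1 kcal/mol. The height of the saddle point depends on the functional. One of the alternatives yields a 14.8 kcal/mol barrier in electronic energy above the separated molecules at PBE0-D3(BJ)/def2-TZVP//B3LYP-D3(BJ)/def2-SVP in the gas phase. Another yields a 19.8 kcal/mol barrier in electronic energy above the separated molecules at ωB97X-D/def2-TZVP//B3LYP-D3(BJ)/def2-SVP in the gas phase. The reference value of this discussion is a 16.6 kcal/mol barrier in electronic energy above the separated molecules at ωB97M-V/def2-TZVP//B3LYP-D3(BJ)/def2-SVP in the gas phase. Against that value, the blind forecast of 19.5 kcal/mol for the barrier in electronic energy above the separated molecules at ωB97M-V/def2-TZVP//B3LYP-D3(BJ)/def2-SVP in the gas phase came out 2.9 kcal/mol too high.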